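I start at the reactant end. Every bond is still as drawn on the left. Here is the step: `O=[C:3]=[C:7](OC(F)(F)F)OC(F)(F)F.FC(F)(F)[C:6]#[CH:1]>>O=[C:3]1[C:7](OC(F)(F)F)(OC(F)(F)F)[C:6](C(F)(F)F)=[CH:1]1`. As drawn, from left to right, this step is a [2+2] cycloaddition of a ketene with an alkyne to a cyclobutenone.

I read the left side. C3 carries the oxygen and is double-bonded to C7. C7 carries two trifluoromethoxy groups, each attached through its oxygen. That is one molecule. In the other, C1 carries the hydrogen and C6 carries the trifluoromethyl group. C1 and C6 share a triple bond.

Now the right side. The product holds a four-membered ring. I walk around it: C3, C7, C6, C1, and back to C3. C3 keeps its oxygen. C7 keeps both trifluoromethoxy groups. C1 still carries its hydrogen, and C6 still carries the trifluoromethyl group.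

So I commit to the bookkeeping. Two bonds form: C7-C6 and C3-C1. Each ketene carbon gets a new partner: C3 is joined to C1, and C7 is joined to C6. C7-C3 drops to a single bond. C1-C6 goes from triple to double as drawn.

That settles what must change. It leaves open where and how. I need the conventions now. Here the level is B3LYP-D3(BJ)/def2-SVP in the gas phase, energies are told in electronic energy and a barrier is measured from the complex of the two partners, save where something else is named. Charges are IAO charges and bond orders are Wiberg bond orders in the IAO basis.

Where does the transition state lie? The transition state comes at 22% of the stretch of the path in which the bonds change. The atoms to look at are C7, C6, C3 and C1. At 22% of the stretch of the path in which the bonds change, the electronic energy at B3LYP-D3(BJ)/def2-SVP in the gas phase is 20.6 kcal/mol above the complex of the two partners, with C7-C6 at 2.72 Å (bond order 0.15), C3-C1 at 1.76 Å (0.52).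

How high is the barrier? The calculation gives a 20.6 kcal/mol barrier in electronic energy above the complex of the two partners at B3LYP-D3(BJ)/def2-SVP in the gas phase. Next to it stands a 25.7 kcal/mol barrier in electronic energy above the complex of the two partners at ωB97M-V/def2-TZVP//B3LYP-D3(BJ)/def2-SVP in the gas phase.

Which of the two new bonds has come further at the transition state? At the transition state, C7-C6 is less advanced than C3-C1. And how far have the two forming bonds come on average there? At the transition state the two forming bonds stand, on average, at 34% of their change in bond order; under 40% counts as early and over 60% as late, so it is early; the per cent of the stretch measures something else, the place on the way.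

Do the two new bonds change together or one after the other? Along the path C3-C1 changes before C7-C6. I note that and take each bond in turn. C3-C1 has made half of its change by 22% of the stretch of the path in which the bonds change. C7-C6 has made half of its change by 59% of that stretch. Along the path the bonds change in one stage.

I move on along the path. I read C7-C6 and C3-C1 again. At 99% of the stretch of the path in which the bonds change, the electronic energy at B3LYP-D3(BJ)/def2-SVP in the gas phase is 15.5 kcal/mol below the complex of the two partners, with C7-C6 at 1.68 Å (bond order 0.88), C3-C1 at 1.49 Å (0.99). From the point at 99% of that stretch the energy has 38.7 kcal/mol yet to fall to the minimum at the product end of the path. In the calculation, the step has a reaction energy that comes to -54.2 kcal/mol in electronic energy between the minima at the two ends of the path at B3LYP-D3(BJ)/def2-SVP in the gas phase.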